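At the reactant end of the path two separate molecules stand side by side, `N#C[C:4]#[N+:7][O-:3]` and `CC/[CH:6]=[CH:8]/C=O`. In the first, C4 carries a cyano group and is drawn with a triple bond to N7, which bears a formal positive charge; O3, attached to N7, bears the negative one. In the second, C6 and C8 share a double bond, with an ethyl group on C6 and an aldehyde group on C8.

The product is `CC[C@@H:6]1[C:4](C#N)=[N:7][O:3][C@H:8]1C=O`. Reading it against the two starting molecules shows what must happen. C4-C6 forms and O3-C8 forms, so a ring closes. C4-N7 drops to a double bond, and C6-C8 drops to a single bond. The ring of the product holds five atoms: C6, C4, N7, O3 and C8. The cyano, ethyl and aldehyde groups stay where they were.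

Three things are open. Where do the atoms stand at the beginning of the stretch in which the bonds change, and what is the energy there? How high is the barrier, and where on the path is its top? Do the two new bonds close as a pair or one by one?

Two conventions are needed for the answers. For the energies, what follows is electronic energy at B3LYP-D3(BJ)/def2-SVP in the gas phase wherever nothing else is named, with each barrier counted from the complex of the two partners. For the bonds, the charges are IAO charges and the bond orders are of Wiberg's kind, in the IAO basis.

The thing to look at now is the pair of gaps that must close, carbon to carbon on one side and oxygen to carbon on the other. The calculation finds that at 1% of the stretch of the path in which the bonds change the electronic energy at B3LYP-D3(BJ)/def2-SVP in the gas phase is 8.6 kcal/mol above the complex of the two partners, with C4-C6 at 2.52 Å (bond order 0.07), O3-C8 at 2.64 Å (0.04).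

How high is the top of the path? The computed saddle point, where the reacting atoms form a ring of five and the aldehyde's carbonyl group is s-cis to the reacting C6-C8 double bond, stands for a barrier of 13.6 kcal/mol in electronic energy above the complex of the two partners at B3LYP-D3(BJ)/def2-SVP in the gas phase. On the same geometries the second method yields a barrier of 15.9 kcal/mol in electronic energy above the complex of the two partners at ωB97M-V/def2-TZVP//B3LYP-D3(BJ)/def2-SVP in the gas phase.

Where on the path is this top? In the calculation the transition state lies at 28% of the stretch of the path in which the bonds change.

Beyond the top, the same two contacts are worth a second look, in the middle of the stretch. Here at 50% of the stretch of the path in which the bonds change the electronic energy at B3LYP-D3(BJ)/def2-SVP in the gas phase is 7.0 kcal/mol above the complex of the two partners, with C4-C6 at 1.86 Å (bond order 0.66), O3-C8 at 2.25 Å (0.38).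

What remains is the question of sequence between the two new bonds. Each has a computed midpoint of its own change. On the carbon side, C4-C6 is half changed at 39% of the stretch of the path in which the bonds change. On the oxygen side, O3-C8 is half changed at 58% of that stretch.

As for the sequence, along the path C4-C6 changes before O3-C8.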